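What sits on the reacting atoms? In `O=[C:2]=[CH:4]Br`, C4 carries a bromine atom and a hydrogen and is doubly bonded to C2, and C2 carries the terminal oxygen. In `CC[CH:1]=[O:6]`, C1 carries an ethyl group and a hydrogen and is doubly bonded to O6. The step drawn here, read from left to right, is a [2+2] cycloaddition of a ketene with a carbonyl compound to a beta-lactone. The product `CC[C@H:1]1[O:6][C:2](=O)[C@@H:4]1Br` holds a four-membered ring, with the bromine on C4 and the ethyl group on C1. C4-C1 forms and C2-O6 forms. C4-C2 drops to a single bond, and C1-O6 drops to a single bond.

What has to be known next? How high is the saddle point between these two sides, what energy separates the two sides, and how far do those numbers differ from level to level? The saddle point and the minima on both sides were optimised at B3LYP-D3(BJ)/def2-SVP, and every other level named below is a single point on those geometries. The level is B3LYP-D3(BJ)/def2-SVP in the gas phase and the energies are given in electronic energy, unless something else is named; a barrier is counted from the separated molecules.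

So how high is the climb? The calculation gives a barrier of 14.5 kcal/mol in electronic energy above the separated molecules at B3LYP-D3(BJ)/def2-SVP in the gas phase. Between the two sides lies a reaction energy of -35.4 kcal/mol in electronic energy between the separate, relaxed molecules of the two sides at B3LYP-D3(BJ)/def2-SVP in the gas phase.

Can a sceptic rest on that one level? The next level to test differs from the geometry's own level in its basis set alone. What is the climb there? The computed value is a barrier of 16.4 kcal/mol in electronic energy above the separated molecules at B3LYP-D3(BJ)/def2-TZVP//B3LYP-D3(BJ)/def2-SVP in the gas phase. For the two sides, the same single points yield a reaction energy of -30.5 kcal/mol in electronic energy between the separate, relaxed molecules of the two sides at B3LYP-D3(BJ)/def2-TZVP//B3LYP-D3(BJ)/def2-SVP in the gas phase. And the shift? In electronic energy in the gas phase, the change from B3LYP-D3(BJ)/def2-SVP to B3LYP-D3(BJ)/def2-TZVP//B3LYP-D3(BJ)/def2-SVP raises the barrier, counted from the separated molecules, by 1.9 kcal/mol.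

A further level comes next, one with another basis set. What does the saddle point come to now? Here the calculation arrives at a barrier of 17.3 kcal/mol in electronic energy above the separated molecules at B3LYP/6-31G(d)//B3LYP-D3(BJ)/def2-SVP in the gas phase. The two sides stand at a reaction energy of -32.6 kcal/mol in electronic energy between the separate, relaxed molecules of the two sides at B3LYP/6-31G(d)//B3LYP-D3(BJ)/def2-SVP in the gas phase. What is the shift this time? In electronic energy in the gas phase, the change from B3LYP-D3(BJ)/def2-SVP to B3LYP/6-31G(d)//B3LYP-D3(BJ)/def2-SVP raises the barrier, counted from the separated molecules, by 2.8 kcal/mol.

One question remains: what happens with another functional on that same basis set? The saddle point now comes out with a barrier of 16.6 kcal/mol in electronic energy above the separated molecules at M06-2X/6-31G(d)//B3LYP-D3(BJ)/def2-SVP in the gas phase. Across the two sides there is a reaction energy of -40.7 kcal/mol in electronic energy between the separate, relaxed molecules of the two sides at M06-2X/6-31G(d)//B3LYP-D3(BJ)/def2-SVP in the gas phase. Against the geometry's own level, in electronic energy in the gas phase, the change from B3LYP-D3(BJ)/def2-SVP to M06-2X/6-31G(d)//B3LYP-D3(BJ)/def2-SVP raises the barrier, counted from the separated molecules, by 2.2 kcal/mol.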